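Which bonds have to be made and broken, atom by atom, in this step: `CC(=O)c1ccc([N+:1](=[CH2:6])[C-:5](C#N)[C:4](C)=[O:8])cc1>>CC(=O)c1ccc([N:1]2[CH2:6][O:8][C:4](C)=[C:5]2C#N)cc1`?

As drawn, from left to right, this step is a ring closure of an acyl azomethine ylide to a 4-oxazoline.

The bond to make is C6-O8, between the methylene carbon and the carbonyl oxygen. No pair of atoms bonded on the left side stands apart on the right; what changes besides is the order of bonds as drawn: N1-C6 drops to a single bond, C4-O8 drops to a single bond, and C5-C4 rises to a double bond.

The left side is an open-chain molecule, neutral overall, with a formal plus charge on N1 and a formal minus charge on C5. Its chain of reacting atoms runs from C6 through N1, C5 and C4 to O8, and the two atoms at the ends of that chain are the pair that bond. The right side is a neutral molecule, free of formal charges, built around a five-membered ring that holds one nitrogen, one oxygen and three carbons.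

C6 bears two hydrogens, C5 a cyano group, C4 a methyl group, and N1 a phenyl ring with an acetyl group para to it. That acetyl group has a carbonyl of its own, which carries no label; O8 belongs to the carbonyl at C4.

A single level serves throughout, B3LYP-D3(BJ)/def2-SVP in the gas phase, for geometries and harmonic frequencies too; throughout this class one molecule becomes another; each reaction energy is the difference between the reactant and the product, each at its lowest located minimum: what the product side has, less what the reactant side has; free energies are for ideal gases at 298.15 K, each species at 1 atm; the entropy term of a correction is minus that temperature times the change of entropy, so a loss of entropy gives it a plus sign. The electronic reaction energy of this step, -10.7 kcal/mol, becomes -8.8 kcal/mol in free energy: the correction amounts to +1.9 kcal/mol. The entropy term, taken alone, is +0.7 kcal/mol: the number of molecules does not change, so translation stays and most of rotation too; zero-point energy and thermal enthalpy make up the other +1.2 kcal/mol of the correction. Whatever the class, over 17,607 computed steps in which one molecule becomes another, the largest with 26 non-hydrogen atoms, the median correction is +0.1 kcal/mol, four in five from -1.6 kcal/mol to +3.1 kcal/mol; for a step whose class is not counted, that gives the rule by the count of molecules: the electronic reaction energy as it stands, margin 3.0 kcal/mol. Taken by itself, this class has 55 counted steps with a median correction of +1.3 kcal/mol, and +0.8 kcal/mol to +1.8 kcal/mol holds four in five; this step lies over that range. The reaction energy in free energy of a further step of this class is estimated as its electronic reaction energy plus 1.3 kcal/mol, the margin being 0.5 kcal/mol, the greatest distance from the median inside that range; at least four in five of the counted steps lie within it; such a margin covers the correction alone and says nothing of how accurate either reaction energy is. Worked on this step, the rule by the count of molecules keeps -10.7 kcal/mol; the calculation has -8.8 kcal/mol; the two lie 1.9 kcal/mol apart, inside the count's margin of 3.0 kcal/mol. Worked with the class's median, -10.7 kcal/mol plus 1.3 kcal/mol comes to -9.4 kcal/mol, which lies 0.6 kcal/mol from the computed -8.8 kcal/mol, outside the class's margin of 0.5 kcal/mol; of the two the class's rule lands nearer.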